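The forecaster thought first of a carbene adding to a triple bond, with one carbon expected to close a small ring in a single act. As drawn, the two reactants are `[Cl:7][C:2][Cl:9]` and `CC[C:1]#[C:8]C(=O)OC`, and the product is `CC[C:1]1=[C:8](C(=O)OC)[C:2]1([Cl:7])[Cl:9]`. C2 carries two chlorine atoms and nothing else. C1 carries the ethyl group and C8 carries the ester group. In the product C2 is joined to both of them, so a three-membered ring has closed, and the triple bond is drawn as a double bond inside that ring.

What did the forecaster make of the barrier? The forecaster reasoned that the chlorine lone pairs should calm the carbene and leave it electrophilic. It reasoned that the ester group should leave the triple bond poor in electrons, which would slow such a carbene. The forecaster argued that an alkyne should also answer a carbene less readily than an alkene would. From these points it expected a real barrier to stand between the reactants and the ring.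

What of the geometry? The forecaster reasoned that the ester group should drain density from C8, and so mistook C1 for the nucleophilic end, though conjugation with the ester in fact makes C1 the electrophilic end. The carbene was expected to lean toward C1, and the contact to C8 was expected to be the longer one. The forecaster argued that the release of energy should be great, so that the transition state would come early with both contacts still long.

Now to what has to be known, one item at a time. Names come before anything else: partner A is `[Cl:7][C:2][Cl:9]`, which bears C2, Cl7 and Cl9, and partner B is `CC[C:1]#[C:8]C(=O)OC`, which bears C1 and C8. How close is the carbene carbon to the ethyl-bearing carbon at the saddle point? The optimised structure has C2-C1 measuring 2.24 Å at the transition state. The forecast of 2.15 Å for C2-C1 was 0.09 Å too short, which counts as a hit. And the contact to the ester-bearing carbon? There the geometry shows C2-C8 measuring 2.59 Å. On that second distance, the forecast of 2.55 Å for C2-C8 was 0.04 Å too short, which counts as a hit. For scale, the closed ring has C2-C1 measuring 1.47 Å at the product end of the path and C2-C8 measuring 1.46 Å.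

A distance says nothing yet about how much bonding there is. That question needs a definition: the bond orders are of Wiberg's kind, in the IAO basis and the charges are IAO charges, at B3LYP-D3(BJ)/def2-SVP. With it, the calculation finds C2-C1 with a bond order of 0.23 at the transition state and C2-C8 with a bond order of 0.19. How much of the triple bond is left? The same analysis leaves C1-C8 with a bond order of 2.50. As a share of the whole change, the two forming bonds have made 19% of their change in bond order on average. Where, then, does the saddle point lie on the path? The blind forecast that the transition state would be early holds: this is an early transition state.

Which way does charge move between the two molecules? At the saddle point partner A has taken up 0.10 e of charge at the transition state. The orbital energies bear on the same question: the gap from the HOMO of partner B to the LUMO of partner A at B3LYP-D3(BJ)/def2-SVP, 4.0 eV, is smaller than the gap from the HOMO of partner A to the LUMO of partner B at B3LYP-D3(BJ)/def2-SVP, 6.1 eV.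

Only the energies remain, and they need a convention before any of them is quoted: the level is ωB97M-V/def2-TZVP//B3LYP-D3(BJ)/def2-SVP in the gas phase and the energies are given in electronic energy, unless something else is named; a barrier is counted from the separated molecules. What does the ring closure release? Between the two ends of the reaction the computation yields a reaction energy of -68.6 kcal/mol in electronic energy between the separate, relaxed molecules of the two sides at ωB97M-V/def2-TZVP//B3LYP-D3(BJ)/def2-SVP in the gas phase. What does it cost each molecule to reach the saddle-point shape, and what do they get back from each other? At the level of the geometry, the 0.1 kcal/mol of electronic energy to distort partner A, the 2.8 kcal/mol of electronic energy to distort partner B and the electronic interaction energy of -7.6 kcal/mol between them add up to the barrier of -4.7 kcal/mol in electronic energy above the separated molecules at B3LYP-D3(BJ)/def2-SVP in the gas phase. How high is the climb at the level that the text's convention names? It comes out as a barrier of 0.2 kcal/mol in electronic energy above the separated molecules at ωB97M-V/def2-TZVP//B3LYP-D3(BJ)/def2-SVP in the gas phase. The blind forecast of 12.0 kcal/mol for the barrier in electronic energy above the separated molecules at ωB97M-V/def2-TZVP//B3LYP-D3(BJ)/def2-SVP in the gas phase was 11.8 kcal/mol too high.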